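Let us read the board from left to right. On one side stands `C[C:9](C)=[O+:4][O-:5]`: C9 carries two methyl groups and a double bond to O4, O4 carries the formal positive charge, and O5, bonded to O4, carries the formal negative charge. On the other side stands `[SH:8]C1(C2CC2)CC1`: S8 carries H8 and sits on a ring carbon. That ring carbon belongs to a three-membered ring and bears a second three-membered ring. With labels on the reacting atoms, the whole step is written `C[C:9](C)=[O+:4][O-:5].C1CC1C1([SH:8])CC1>>C[C:9](C)([O:4][OH:5])[S:8]C1(C2CC2)CC1`. The step drawn here, read from left to right, is an addition of the S-H bond of a single thiol molecule across a carbonyl oxide, computed in the gas phase.

Now we compare the two sides atom by atom. C9-S8 forms, O5-H8 forms and S8-H8 breaks. C9-O4 drops to a single bond. On the right, C9 holds S8 and O4, and O4 carries O5 with the former H8 on it, so H8 has gone from S8 to O5. The formal charges on O4 and O5 are gone from the drawing. The two methyl groups stay on C9, and the pair of rings stays on the carbon bonded to S8. The atoms to watch are therefore C9, O4, O5, S8 and H8, and we take them along the path from the reactant end to the product end.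

We agree on our terms at this point. What follows is electronic energy at B3LYP-D3(BJ)/def2-SVP in the gas phase, with each barrier counted from the complex of the two partners, wherever nothing else is named. The bond orders are of Wiberg's kind, in the IAO basis.

Take the atoms C9, S8, H8 and O5: in the calculation, at 25% of the stretch of the path in which the bonds change, the electronic energy at B3LYP-D3(BJ)/def2-SVP in the gas phase is 3.9 kcal/mol above the complex of the two partners, with C9-S8 at 2.71 Å (bond order 0.18), O5-H8 at 1.61 Å (0.18), S8-H8 at 1.43 Å (0.78).

Where on the path does the transition state lie? The transition state comes at 31% of the stretch of the path in which the bonds change. And how high does it stand? In the calculation the climb comes out as a 4.4 kcal/mol barrier at B3LYP-D3(BJ)/def2-SVP in the gas phase, in electronic energy, above the complex of the two partners. Right beside it stands a 6.9 kcal/mol barrier at ωB97M-V/def2-TZVP//B3LYP-D3(BJ)/def2-SVP in the gas phase, in electronic energy, above the complex of the two partners.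

How far have the bonds come at the transition state? Judged by how far the bond changes have come at the transition state, 28% on average (under 40% early, over 60% late), the transition state is early; the per cent of the stretch says where it lies on the way, which is another measure. And how do the two bonds to H8 stand against each other there? At the transition state, O5-H8 and S8-H8 are about equally far along.

Do O5-H8 and S8-H8 change together along the path, or one after the other? Along the path O5-H8 and S8-H8 change together. And at what point is each of the three drawn bonds half changed? C9-S8 is half changed at 41% of the stretch of the path in which the bonds change; O5-H8 is half changed at 36% of that stretch; S8-H8 is half changed at 36% of that stretch. The path has a single stage.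

We look again at H8 and at C9-S8: at 50% of the stretch of the path in which the bonds change, the electronic energy at B3LYP-D3(BJ)/def2-SVP in the gas phase is 4.4 kcal/mol below the complex of the two partners, with C9-S8 at 2.50 Å (bond order 0.57), O5-H8 at 1.03 Å (0.67), S8-H8 at 1.94 Å (0.23).

At 50% of that stretch the path is not yet at its end: the energy there lies 25.4 kcal/mol above the minimum at the product end of the path. The calculation gives a reaction energy of -29.8 kcal/mol at B3LYP-D3(BJ)/def2-SVP in the gas phase, in electronic energy, between the minima at the two ends of the path.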